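Study notes on one elimination, kept so I can check my own sense of these numbers later. Begin with what the forecaster had in front of it: the structures, the bonds that change, the level and the medium. It had no number from the calculation, neither an energy nor a distance.

The reactant is `CC(=O)N[CH2:3][CH2:7][N+:6](C)(C)[O-:5]`. Reading along the chain, an acetamido nitrogen sits on C3, C3 also carries H3, C3 is joined to C7, and C7 is joined to N6. N6 carries two methyl groups and O5, with a formal plus on N6 and a formal minus on O5. The products are `[CH2:7]=[CH:3]NC(C)=O` and `C[N:6](C)[OH:5]`. From the drawings, H3-C3 breaks, H3-O5 forms, C7-N6 breaks and C3-C7 rises to a double bond. Both formal charges are gone in the products.

Now the forecaster's line of thought. The forecaster reasoned that this was a cyclic syn elimination of an amine oxide. It reasoned that O5 would act as an internal base already placed close to H3. The forecaster assumed a concerted, pericyclic-like process with no intermediate. It pictured the transfer of H3 and the departure of N6 running together. The forecaster argued that a base already in position should spare the step the costs of an open-chain elimination.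

Two further thoughts went into its figure for the barrier. The forecaster expected the acetamido nitrogen to donate into the developing double bond. That should lower the barrier relative to a plain alkyl chain. It also judged the zwitterionic reactant to be high in energy, and that too should keep the barrier down.

For the geometry, the forecaster pictured C7-N6 clearly stretched and H3-C3 elongated, with H3 somewhere between C3 and O5. It judged bond making and bond breaking to be synchronous. The forecaster concluded that the transition state would be central, neither clearly reactant-like nor product-like.

On to the calculation. Along the path the bonds change in one stage. The saddle point carries a single imaginary frequency of 1298i cm-1. Within that mode, of the stretching of the three forming and breaking bonds in the imaginary mode, H3-C3 makes up 51%; of the stretching of the three forming and breaking bonds in the imaginary mode, H3-O5 makes up 49%; and of the stretching of the three forming and breaking bonds in the imaginary mode, C7-N6 makes up 0%.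

Start with the bond that H3 leaves: the optimised structures have an H3-C3 distance of 1.10 Å at the reactant end of the path and an H3-C3 distance of 1.39 Å at the transition state. The forecast of 1.35 Å for H3-C3 is 0.04 Å shorter than the calculated value and counts as a hit. Then the bond to N6, where the calculation finds a C7-N6 distance of 1.53 Å at the reactant end of the path and a C7-N6 distance of 2.00 Å at the transition state. The forecast of 2.05 Å for C7-N6 is 0.05 Å longer than the calculated value and counts as a hit. On the receiving side of the transfer, the saddle point has an H3-O5 distance of 1.22 Å, and the path ends with an H3-O5 distance of 0.97 Å at the product end of the path. The four atoms H3, C3, C7 and N6 give an angle H3-C3-C7-N6 of -10° at the transition state.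

Now the electronic side of the same structure. Bond orders are Wiberg bond orders in the IAO basis and charges are IAO charges, at B3LYP-D3(BJ)/def2-SVP. The bond order of H3-C3 at the transition state, 0.43, and that of C7-N6, 0.45, are about the same. Alongside those two, the saddle point has an H3-O5 bond order of 0.45 at the transition state and a C3-C7 bond order of 1.34. Bond by bond, H3-C3 has covered 53% of the way to its product bond order, H3-O5 has covered 51% of the way to its product bond order, and C7-N6 has covered 49% of the way to its product bond order. H3-C3 and H3-O5 are about equally far along at the transition state, and H3-C3 and C7-N6 are about equally far along at the transition state. The three forming and breaking bonds have made 51% of their change in bond order on average at the transition state. The blind forecast that the transition state would be central holds: this is a central transition state.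

Charges, atom by atom. O5 has -0.71 e on O5 at the reactant end of the path and -0.49 e on O5 at the transition state. For N6 the pair is 0.28 e on N6 at the reactant end of the path and 0.13 e on N6 at the transition state. The migrating atom has 0.18 e on H3 at the reactant end of the path and 0.25 e on H3 at the transition state. C3 has -0.14 e on C3 at the reactant end of the path and -0.22 e on C3 at the transition state, and its neighbour C7 has -0.15 e on C7 at the reactant end of the path and -0.20 e on C7 at the transition state.

Energies come at the end of these notes. Unless something else is named, an energy here is an electronic energy at ωB97M-V/def2-TZVP on geometries from B3LYP-D3(BJ)/def2-SVP in the gas phase, and a barrier is counted from the reactant at its lowest located minimum. For the step as a whole, the calculation arrives at a reaction energy in electronic energy between the separate, relaxed molecules of the two sides at ωB97M-V/def2-TZVP//B3LYP-D3(BJ)/def2-SVP in the gas phase that comes to 8.9 kcal/mol.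

Two continuum media come next. Going from the gas phase to a conductor-like polarizable continuum model of toluene at B3LYP-D3(BJ)/def2-SVP, in electronic energy, raises the barrier, counted from the reactant at its lowest located minimum, by 2.0 kcal/mol. For the second medium, going from the gas phase to a conductor-like polarizable continuum model of acetonitrile at B3LYP-D3(BJ)/def2-SVP, in electronic energy, raises the barrier, counted from the reactant at its lowest located minimum, by 3.7 kcal/mol.

That leaves the barrier itself, across the functionals and basis sets: with the saddle point and the minima on both sides kept as optimised at B3LYP-D3(BJ)/def2-SVP, the barrier in electronic energy above the reactant at its lowest located minimum in the gas phase comes to 25.1 kcal/mol at B3LYP-D3(BJ)/def2-SVP, 29.4 kcal/mol at B3LYP-D3(BJ)/6-31G(d), 28.6 kcal/mol at B3LYP-D3(BJ)/def2-TZVP, 32.2 kcal/mol at ωB97X-D/def2-TZVP and 32.9 kcal/mol at ωB97M-V/def2-TZVP. The blind forecast of 27.0 kcal/mol for the barrier in electronic energy above the reactant at its lowest located minimum at ωB97M-V/def2-TZVP//B3LYP-D3(BJ)/def2-SVP in the gas phase lies 5.9 kcal/mol under the calculated value.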